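`C[B@@H-:4](C1OCCO1)[N+:7](C)=[CH2:9]`

Let us start with what both reactions share. On the board we draw a boron atom, B4, with four neighbours and a formal negative charge. It carries a methyl group and the hydrogen H4, and it is bonded to N7. That nitrogen carries a formal positive charge, a methyl group of its own and a double bond to the methylene carbon C9. The hydrogen then moves from boron to that carbon, here for the first reaction: `C[B@@H-:4](C1OCCO1)[N+:7](C)=[CH2:9]>>C[B:4](C1OCCO1)[N:7](C)[CH3:9]`. The second reaction has the same reacting atoms: `COc1ccccc1[B@@H-:4](C)[N+:7](C)=[CH2:9]>>COc1ccccc1[B:4](C)[N:7](C)[CH3:9]`. B4-H4 breaks and H4-C9 forms in the same step, and C9-N7 drops to a single bond. C9 ends as a methyl group on N7, and B4 ends with three neighbours.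

One thing differs: the remaining group on B4. In one member it is the 1,3-dioxolan-2-yl group, a five-membered ring attached through the carbon that lies between its two oxygens. In the other it is the 2-methoxyphenyl group, a benzene ring attached through a carbon whose neighbour in the ring bears the methoxy group. The change sits directly on B4. That atom loses a bond in this step.

What does the swap do to the barrier? And what does it do to the bonds at the saddle point? Let us fix our bookkeeping for the energies: barriers are counted from the reactant at its lowest located minimum; unless something else is named they are given in electronic energy, in the gas phase, at ωB97M-V/def2-TZVP//B3LYP-D3(BJ)/def2-SVP. Setting the two members side by side, from the 1,3-dioxolan-2-yl member to the 2-methoxyphenyl member the barrier in electronic energy above the reactant at its lowest located minimum at ωB97M-V/def2-TZVP//B3LYP-D3(BJ)/def2-SVP in the gas phase goes down by 3.1 kcal/mol, from 31.9 kcal/mol to 28.8 kcal/mol.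

Now we look at each member's transition state. The varied group stands on B4, and B4-H4 is the bond that breaks at that atom. How long is it in each member? Then we turn to H4-C9, the new bond: how long is that one at the saddle point? H4 is leaving boron for carbon, so what charge does it carry on the way, and what charges sit on B4 and C9? For those charges, by bond order is meant the Wiberg bond order in the IAO basis, by charge the IAO charge, at B3LYP-D3(BJ)/def2-SVP. Across the pair, the two members are about the same in the H4-C9 distance, the B4-H4 distance, the charge on B4, the charge on H4 and the charge on C9, all at the transition state.

Where on the path does the saddle point sit? In the calculation, the transition state is early in both members.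

And where does the step end? Comparing the two products with their reactants, the reaction energy in electronic energy between the reactant and the product, each at its lowest located minimum at ωB97M-V/def2-TZVP//B3LYP-D3(BJ)/def2-SVP in the gas phase for the 1,3-dioxolan-2-yl member, -26.7 kcal/mol, is higher than that for the 2-methoxyphenyl member, -31.7 kcal/mol.

The last line on the board sets the two members side by side again: the barrier in electronic energy above the reactant at its lowest located minimum at B3LYP-D3(BJ)/def2-SVP in the gas phase for the 2-methoxyphenyl member, 29.6 kcal/mol, is lower than that for the 1,3-dioxolan-2-yl member, 32.2 kcal/mol.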